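Let us put the step on the board: `[C@H]1(O)[C@@H]([OH:2])C(=O)N[C@@H]1CSCCCCCC.CC([C:7]([n+:5]1ccc(N2CCCC2)cc1)=O)C.O=C(C)[O-:4]>>[C@@H]1(C(N[C@H](CSCCCCCC)[C@H]1O)=O)[O:2][C:7](C(C)C)=O.C(C)([OH:4])=O.C1CCN(C1)c1cc[n:5]cc1`.

The forecaster thought that the hydroxyl oxygen O2 would attack the carbonyl carbon C7 and that the acetate would take H2. The forecaster had the drawings, the bonds that change, the method and the questions, and no number.

The change drawn is an acyl transfer from an acyl pyridinium ion to an alcohol, with a carboxylate taking the proton.

Let us read the drawing with care. The substrate is a five-membered ring with an amide nitrogen and two hydroxyl groups on it. The isobutyryl pyrrolidinopyridinium carries its formal positive charge on N5, and the acetate carries the negative charge on O4. In the products O2-C7 and H2-O4 are new bonds, and C7-N5 and O2-H2 are lost.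

What is the barrier, and what lengths do we give the bonds at O2? In the gas phase the forecaster pictured the reactants as a tight ion pair with the acetate lying between the cation and the hydroxyl group. It reasoned that charge attraction would make that contact low in energy. The forecaster argued that acetate would be a very strong base in the gas phase. It thought that O2 would become far more nucleophilic as its proton was pulled away. The forecaster judged the pyridinium an excellent leaving group. It reasoned that the pyrrolidino group would somewhat strengthen the bond to the acyl carbon and would reduce the electrophilicity of the carbonyl. The forecaster concluded that these effects would set the height of the barrier.

For the lengths, the forecaster reasoned that bonding at C7 should be well developed before the leaving group departs. It expected O2-C7 to be partly formed and clearly longer than a finished ester single bond. It expected O2-H2 to be stretched well beyond a normal hydroxyl length.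

Now we turn to the calculation. A neural network potential named OrbMol v2 provided energies and coordinates. The potential was trained to match ωB97M-V/def2-TZVPD. The electronic energies were corrected by a small network trained on related steps at the potential's target DFT level. Barriers count from the minimum at the start of the path, as gas-phase electronic energy; at the start of the path the molecules form a single complex.

For this step the calculation returns a 9.3 kcal/mol barrier. The blind guess of 9.0 kcal/mol for the barrier ended up 0.3 kcal/mol too low. Beside it we write a -18.4 kcal/mol reaction energy from start to end of the path, the products staying together as one complex. Just one starting arrangement and conformer of the partners was followed.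

Now the bond to N5. In the reactants we find C7-N5 at 1.47 Å in the path's first minimum, and the saddle point has C7-N5 measuring 1.53 Å at the saddle. GFN2-xTB supplied the bond orders, of Wiberg's kind. That saddle point carries a C7-N5 bond order of 0.82 in the transition structure and an O2-C7 bond order of 0.34. For the two bonds to H2 it carries an O2-H2 bond order of 0.38 and an H2-O4 bond order of 0.45.

On the acetate side we note H2-O4 measuring 1.19 Å at the saddle, and the product has H2-O4 at 0.99 Å at the product end. In the product of the attack on C7 we read O2-C7 measuring 1.36 Å at the product end of the path. The computed saddle point shows O2-C7 of length 1.93 Å. The forecast of 1.80 Å for O2-C7 came out 0.13 Å too short.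

Last comes the hydroxyl bond itself. In the reactants we have O2-H2 at 0.99 Å at the reactant end of the path, and the saddle point shows O2-H2 at 1.22 Å at the saddle point. The forecast of 1.18 Å for O2-H2 lay 0.04 Å too short. Zero-point energy is not part of the electronic energies, while a hydrogen moves in this step. The drawing leaves out a hydrogen bond from a hydroxyl hydrogen that stays on its atom to an oxygen (two bonds from O4), present at all three points. The drawing leaves out a hydrogen bond from the former H2 to a carbonyl oxygen (three bonds from O2), present at the end. At the end of this path the pyridine has left the carbon; a shallow tetrahedral adduct on the way is not ruled out at the reference level.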